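`CC(C)/[CH:3]=[S+:6]/[O-:8].CNC(=O)[CH:5]=[CH2:7]`

Let us look at what sits on the reacting atoms: an isopropyl group on C3, the oxygen O8 on S6, an amide group on C5, and C7 as a bare methylene end. On the board we have `CC(C)/[CH:3]=[S+:6]/[O-:8].CNC(=O)[CH:5]=[CH2:7]>>CNC(=O)[C@@H:5]1[O:8][S:6][C@H:3](C(C)C)[CH2:7]1`.

The step drawn here, read from left to right, is a 1,3-dipolar cycloaddition of a sulfine (a thiocarbonyl oxide) to an alkene.

Reading across, C3-C7 forms and O8-C5 forms, while C3-S6 drops to a single bond and C7-C5 drops to a single bond. The product ring holds five atoms. The saddle point we discuss is the endo one, with the amide carbonyl group s-cis to the reacting C7-C5 double bond.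

How high should the climb be? The forecaster reasoned that the amide group would help the attack of the sulfine. The forecaster expected the isopropyl group on C3 to add some cost to the barrier. For the overall step, the forecaster reasoned that trading two pi bonds for a new carbon-carbon and a new carbon-oxygen bond should release energy. The forecaster expected the weak sulfur-oxygen bond of the new ring and the lost conjugation of the amide to temper that gain.

We fix a convention now: energies are given in electronic energy at ωB97M-V/def2-TZVP//B3LYP-D3(BJ)/def2-SVP in the gas phase, unless something else is named, and a barrier is counted from the separated molecules. For the climb to the saddle point, the calculation gives a barrier in electronic energy above the separated molecules at ωB97M-V/def2-TZVP//B3LYP-D3(BJ)/def2-SVP in the gas phase that comes to 14.4 kcal/mol.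

The blind forecast of 19.0 kcal/mol for the barrier in electronic energy above the separated molecules at ωB97M-V/def2-TZVP//B3LYP-D3(BJ)/def2-SVP in the gas phase was 4.6 kcal/mol too high.

We now walk through the kinds of energy. Next on the board stands a barrier in electronic energy with zero-point energy above the separated molecules at ωB97M-V/def2-TZVP//B3LYP-D3(BJ)/def2-SVP in the gas phase that comes to 16.0 kcal/mol. Then we write a barrier in enthalpy above the separated molecules at ωB97M-V/def2-TZVP//B3LYP-D3(BJ)/def2-SVP in the gas phase that comes to 15.3 kcal/mol. The step to free energy brings a barrier in free energy (harmonic, 1 atm) above the separated molecules at ωB97M-V/def2-TZVP//B3LYP-D3(BJ)/def2-SVP in the gas phase that comes to 29.3 kcal/mol. Treating the low modes differently, we arrive at a barrier in free energy (low modes after Grimme, 1 atm) above the separated molecules at ωB97M-V/def2-TZVP//B3LYP-D3(BJ)/def2-SVP in the gas phase that comes to 30.1 kcal/mol.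

A standard state is the reference pressure or concentration at which the free energy of each molecule is counted, and for a dissolved molecule that reference is a concentration of unit molarity.

Changing the reference brings us to a barrier in free energy (harmonic, 1 M) above the separated molecules at ωB97M-V/def2-TZVP//B3LYP-D3(BJ)/def2-SVP in the gas phase that comes to 27.4 kcal/mol. The low-mode treatment on that reference yields a barrier in free energy (low modes after Grimme, 1 M) above the separated molecules at ωB97M-V/def2-TZVP//B3LYP-D3(BJ)/def2-SVP in the gas phase that comes to 28.2 kcal/mol.

Now we keep the structures and change the method: on the geometries optimised at B3LYP-D3(BJ)/def2-SVP, the saddle point's and those of the minima on both sides, the barrier in electronic energy above the separated molecules in the gas phase comes to 2.5 kcal/mol at B3LYP-D3(BJ)/def2-SVP, 5.8 kcal/mol at M06-2X/6-31G(d), 11.9 kcal/mol at ωB97X-D/6-311+G(d,p), 7.9 kcal/mol at ωB97X-D/def2-SVP and 14.4 kcal/mol at ωB97M-V/def2-TZVP. We take the shifts in turn. To begin with, set against B3LYP-D3(BJ)/def2-SVP, M06-2X/6-31G(d)//B3LYP-D3(BJ)/def2-SVP raises the barrier, counted from the separated molecules, by 3.3 kcal/mol, both in electronic energy in the gas phase. Then, set against B3LYP-D3(BJ)/def2-SVP, ωB97X-D/def2-SVP//B3LYP-D3(BJ)/def2-SVP raises the barrier, counted from the separated molecules, by 5.4 kcal/mol, both in electronic energy in the gas phase. And for the last of the three, set against B3LYP-D3(BJ)/def2-SVP, ωB97X-D/6-311+G(d,p)//B3LYP-D3(BJ)/def2-SVP raises the barrier, counted from the separated molecules, by 9.4 kcal/mol, both in electronic energy in the gas phase.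

The continuum models come at the end of this round. To start, going from the gas phase to a conductor-like polarizable continuum model of toluene at B3LYP-D3(BJ)/def2-SVP, in electronic energy, raises the barrier, counted from the separated molecules, by 1.9 kcal/mol. Next, going from the gas phase to the SMD (solvation model based on density) continuum model of toluene at B3LYP-D3(BJ)/def2-SVP, in electronic energy, raises the barrier, counted from the separated molecules, by 2.2 kcal/mol. We move on to the third model, where going from the gas phase to a conductor-like polarizable continuum model of acetonitrile at B3LYP-D3(BJ)/def2-SVP, in electronic energy, raises the barrier, counted from the separated molecules, by 3.5 kcal/mol. And for the fourth, going from the gas phase to the SMD (solvation model based on density) continuum model of acetonitrile at B3LYP-D3(BJ)/def2-SVP, in electronic energy, raises the barrier, counted from the separated molecules, by 3.2 kcal/mol.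

Where does the step lead? We find a reaction energy of -38.4 kcal/mol in electronic energy between the separate, relaxed molecules of the two sides at ωB97M-V/def2-TZVP//B3LYP-D3(BJ)/def2-SVP in the gas phase.

The blind forecast of -29.0 kcal/mol for the reaction energy in electronic energy between the separate, relaxed molecules of the two sides at ωB97M-V/def2-TZVP//B3LYP-D3(BJ)/def2-SVP in the gas phase was 9.4 kcal/mol too high.

We note a reaction energy of -32.2 kcal/mol in electronic energy between the minima at the two ends of the path at ωB97M-V/def2-TZVP//B3LYP-D3(BJ)/def2-SVP in the gas phase.

We also have a reaction energy of -38.9 kcal/mol in electronic energy between the minima at the two ends of the path at B3LYP-D3(BJ)/def2-SVP in the gas phase.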